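`CC(=O)N(O)[C:5](C)=[O:1].[CH4:7]`

The bonds to be made and broken, C5-C7 and O1-H7 on one side and C7-H7 on the other, stand in the labelled reaction `CC(=O)N(O)[C:5](C)=[O:1].[CH4:7]>>CC(=O)N(O)[C:5](C)([OH:1])[CH3:7]`. The steps of one class all share one pattern of changing bonds between the same elements; in this step a carbon-carbon bond forms, a hydrogen-oxygen bond forms, a carbon-hydrogen bond breaks and a carbon-oxygen double bond becomes a single bond; the members are steps that start from two molecules, taken from a public data set and computed anew. In the steps of one class the same bonds change and the same ones share an atom; the members have at most 10 non-hydrogen atoms. One molecule, `CC(=O)N(O)[C:5](C)=[O:1]`, is built on a nitrogen atom that carries a hydroxyl group and two acetyl groups. The labels mark one of these acetyl groups as the reacting one: its carbonyl carbon C5 is doubly bonded to O1 and singly bonded to the nitrogen and to a methyl group. The other molecule, `[CH4:7]`, is methane, in which C7 bears three unnamed hydrogens and H7. C7-H7 breaks and H7 becomes bonded to O1 in the new bond O1-H7; C7 becomes bonded to C5 in the new bond C5-C7; C5-O1 drops to a single bond. At the saddle point, C5, O1, H7 and C7 make up a ring of four atoms. In the product, `CC(=O)N(O)[C:5](C)([CH3:7])[OH:1]`, C5 is a saturated carbon with four single bonds, to the nitrogen, to the hydroxyl oxygen O1 and to two methyl groups, one of them C7. In this class two molecules meet at the saddle point; its barriers here are measured from the separated molecules, at B3LYP-D3(BJ)/def2-SVP, gas phase, on that level's own geometries and harmonic frequencies. Vibrations keep half a quantum each even at absolute zero: the zero-point energy; its change on the way to the saddle point goes into the barrier. This step's barrier is 80.3 kcal/mol in electronic energy and 78.1 kcal/mol with zero-point energy: a correction of -2.2 kcal/mol. -2.0 kcal/mol is the median correction over 86 of the class's steps, and -2.9 kcal/mol to -1.0 kcal/mol holds four in five of them; the step told here lies inside that range. A margin of 1.0 kcal/mol around the electronic barrier less 2.0 kcal/mol took in at least four in five of these steps: keep it for a further step. The rule's answer for this step is 78.3 kcal/mol, the calculated barrier 78.1 kcal/mol; they part by 0.2 kcal/mol: inside the margin.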